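Start with what you can read off the drawing. In `C=[C:3]=[C:8](C)C` two methyl groups sit on C8, and C3 is the central carbon of a chain of three, with a methylene end as its other neighbour. In `N=[C:1]=[O:5]` C1 stands between O5 and a nitrogen that carries a hydrogen. Here is the reaction as drawn: `C=[C:3]=[C:8](C)C.N=[C:1]=[O:5]>>[H]/N=[C:1]1/[O:5][C:8](C)(C)[C:3]1=C`.

What has to happen? Two bonds form, C3-C1 and C8-O5. C8-C3 drops to a single bond and C1-O5 drops to a single bond. The product as drawn holds a ring of four atoms. Its members are C1, O5, C8 and C3. C3 keeps its methylene group outside the ring, and C1 keeps its nitrogen outside the ring.

What should happen, judging from these structures? The forecaster reasoned that C3 would attack C1 first. The forecaster argued that C1 should be strongly electrophilic and that O5 should be the nucleophilic end. The forecaster reasoned that C8 would become a stabilized tertiary allyl-type cation and that the other fragment would carry negative charge on O5. The forecaster expected O5 to swing in then and close the ring at C8. The forecaster concluded that one saddle point would govern two stages, with the second bond forming in a distinct phase beyond the barrier. The forecaster pictured the carbon-carbon bond well on at the saddle and the carbon-oxygen distance still long, and it judged the transition state central. The forecaster expected charge separation to be costly and the tertiary centre to offset part of the cost.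

Now walk the path from the reactant end. One convention comes along: the level is B3LYP-D3(BJ)/def2-SVP in the gas phase and the energies are given in electronic energy, unless something else is named; a barrier is counted from the complex of the two partners. By bond order is meant the Wiberg bond order in the IAO basis, by charge the IAO charge. Put your eye on C3-C1 and on C8-O5. 4% into the stretch of the path in which the bonds change, the electronic energy at B3LYP-D3(BJ)/def2-SVP in the gas phase stands at 22.5 kcal/mol above the complex of the two partners; C3-C1 is 2.25 Å long (bond order 0.11), C8-O5 is 2.65 Å long (0.02).

Do the two bonds change together or one after the other? The blind forecast that C3-C1 would change before C8-O5 along the path holds: along the path C3-C1 changes before C8-O5. You can place each bond on that stretch: C3-C1 is half changed at 34% of the stretch of the path in which the bonds change, and C8-O5 is half changed at 63% of that stretch. On the shape of the path, the blind forecast that the path would run in two stages does not hold: the path runs in one stage.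

How high is the climb? The calculation gives a barrier of 50.0 kcal/mol in electronic energy above the complex of the two partners at ωB97M-V/def2-TZVP//B3LYP-D3(BJ)/def2-SVP in the gas phase. Beside it stands a barrier of 46.5 kcal/mol in electronic energy above the complex of the two partners at B3LYP-D3(BJ)/def2-SVP in the gas phase. The blind forecast of 28.0 kcal/mol for the barrier in electronic energy above the complex of the two partners at B3LYP-D3(BJ)/def2-SVP in the gas phase was 18.5 kcal/mol too low.

Where does the transition state lie? The transition state lies at 46% of the stretch of the path in which the bonds change. The blind forecast that the transition state would be central holds: judged by how far the bond changes have come at the transition state, 44% on average (under 40% early, over 60% late), the transition state is central; the per cent of the stretch says where it lies on the way, which is another measure.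

Look once more at C3-C1 and C8-O5. 46% into the stretch of the path in which the bonds change, the electronic energy at B3LYP-D3(BJ)/def2-SVP in the gas phase stands at 46.5 kcal/mol above the complex of the two partners; C3-C1 is 1.65 Å long (bond order 0.72), C8-O5 is 2.40 Å long (0.13). The point at 46% of that stretch is not the path's end: its energy stands 48.7 kcal/mol above the minimum at the product end of the path. Last comes a reaction energy in electronic energy between the minima at the two ends of the path at B3LYP-D3(BJ)/def2-SVP in the gas phase that comes to -2.2 kcal/mol.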